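Start with the drawing. `C[C:3]([CH3:8])=[C:4](C)[C:1](c1ccoc1)=[O:9]>>C[C:3](=[CH2:8])/[C:4](C)=[C:1](/c1ccoc1)[OH:9]` The carbonyl carbon C1 carries O9 and a furan ring. Next to it, C4 bears a methyl group and is double-bonded to C3. C3 bears two methyl groups, and one of them is C8, the carbon that gives up H8. H8-O9 forms and H8-C8 breaks. Along the chain, C8-C3 rises to a double bond, C3-C4 drops to a single bond, C4-C1 rises to a double bond and C1-O9 drops to a single bond.

The step drawn here, read from left to right, is a [1,5] sigmatropic shift of hydrogen from a methyl group, cis to the carbonyl group, to the oxygen of an enone or enal, giving a dienol.

How high should this climb be from the structures alone? The forecaster mistakenly reasoned that the methyl carbon-hydrogen bond was strong and unactivated, when in fact that bond is allylic and so activated. It reasoned that the enone first had to reach a planar arrangement that brought C8 and O9 within reach. The forecaster thought the methyl groups on C3 and C4 would make that arrangement costly. It judged that the furan ring would give little electronic help. An oxygen acceptor should ease the shift compared with an all-carbon one, and the forecaster concluded that the barrier would lie somewhat below that of such a shift.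

For the end point, the forecaster reasoned that trading the carbonyl double bond and a carbon-hydrogen bond for a carbon-carbon double bond and an oxygen-hydrogen bond would cost energy. Conjugation with the furan ring should recover part of that cost, but the forecaster argued that a diene short of planar would lose much of that gain. It expected the dienol to lie clearly above the enone.

Now the calculation. For all that comes next, the level is ωB97M-V/def2-TZVP//B3LYP-D3(BJ)/def2-SVP in the gas phase, the energies are given in electronic energy and a barrier is counted from the reactant at its lowest located minimum, unless something else is named.

The saddle point stands at a barrier of 32.0 kcal/mol in electronic energy above the reactant at its lowest located minimum at ωB97M-V/def2-TZVP//B3LYP-D3(BJ)/def2-SVP in the gas phase. On the height of the climb, the blind forecast of 36.0 kcal/mol for the barrier in electronic energy above the reactant at its lowest located minimum at ωB97M-V/def2-TZVP//B3LYP-D3(BJ)/def2-SVP in the gas phase was 4.0 kcal/mol too high.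

The path also starts from a minimum of its own. Counted from there, the step shows a barrier of 30.9 kcal/mol in electronic energy above the minimum at the reactant end of the path at ωB97M-V/def2-TZVP//B3LYP-D3(BJ)/def2-SVP in the gas phase.

Next, the level of theory. Level after level on the same structures (the saddle point and the minima on both sides, from B3LYP-D3(BJ)/def2-SVP), the barrier in electronic energy above the reactant at its lowest located minimum in the gas phase reads 27.5 kcal/mol at B3LYP-D3(BJ)/def2-SVP, 31.3 kcal/mol at B3LYP/6-31G(d), 30.0 kcal/mol at B3LYP-D3(BJ)/def2-TZVP, 31.0 kcal/mol at M06-2X/def2-TZVP and 32.0 kcal/mol at ωB97M-V/def2-TZVP. Set against the level of the geometries, going from B3LYP-D3(BJ)/def2-SVP to B3LYP-D3(BJ)/def2-TZVP//B3LYP-D3(BJ)/def2-SVP, in electronic energy in the gas phase, raises the barrier, counted from the reactant at its lowest located minimum, by 2.5 kcal/mol. The same reference serves for two more: going from B3LYP-D3(BJ)/def2-SVP to B3LYP/6-31G(d)//B3LYP-D3(BJ)/def2-SVP, in electronic energy in the gas phase, raises the barrier, counted from the reactant at its lowest located minimum, by 3.8 kcal/mol, and going from B3LYP-D3(BJ)/def2-SVP to M06-2X/def2-TZVP//B3LYP-D3(BJ)/def2-SVP, in electronic energy in the gas phase, raises the barrier, counted from the reactant at its lowest located minimum, by 3.5 kcal/mol.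

Last among the variations, the continuum media. Going from the gas phase to a conductor-like polarizable continuum model of acetonitrile at B3LYP-D3(BJ)/def2-SVP, in electronic energy, raises the barrier, counted from the reactant at its lowest located minimum, by 1.3 kcal/mol. For the two remaining models, going from the gas phase to a conductor-like polarizable continuum model of toluene at B3LYP-D3(BJ)/def2-SVP, in electronic energy, moves the barrier, counted from the reactant at its lowest located minimum, by 0.7 kcal/mol: the two values count as about the same, while going from the gas phase to the SMD (solvation model based on density) continuum model of toluene at B3LYP-D3(BJ)/def2-SVP, in electronic energy, moves the barrier, counted from the reactant at its lowest located minimum, by 0.6 kcal/mol: the two values count as about the same.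

Where does the step lead? The step has a reaction energy that comes to 11.8 kcal/mol in electronic energy between the reactant and the product, each at its lowest located minimum at ωB97M-V/def2-TZVP//B3LYP-D3(BJ)/def2-SVP in the gas phase. The blind forecast of 10.0 kcal/mol for the reaction energy in electronic energy between the reactant and the product, each at its lowest located minimum at ωB97M-V/def2-TZVP//B3LYP-D3(BJ)/def2-SVP in the gas phase was 1.8 kcal/mol too low, which counts as a hit. The path shows a reaction energy that comes to 10.8 kcal/mol in electronic energy between the minima at the two ends of the path at ωB97M-V/def2-TZVP//B3LYP-D3(BJ)/def2-SVP in the gas phase. The same path shows a reaction energy that comes to 10.6 kcal/mol in electronic energy between the minima at the two ends of the path at B3LYP-D3(BJ)/def2-SVP in the gas phase.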